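In `C/[N:8]=[C:4](\C)[CH-:1][N+:6]#[C:2]c1cccc(C(F)(F)F)c1`, C2 carries an aryl ring with a trifluoromethyl group at its meta position, and its neighbour N6 bears the formal positive charge. C1, on the other side of N6, holds one hydrogen and the formal negative charge. C4, bonded to C1, carries a methyl group, and N8, doubly bonded to C4, carries another methyl group. The drawn change is `C/[N:8]=[C:4](\C)[CH-:1][N+:6]#[C:2]c1cccc(C(F)(F)F)c1>>C[n:8]1[c:4](C)[cH:1][n:6][c:2]1-c1cccc(C(F)(F)F)c1`. As drawn, from left to right, this step is a ring closure of a C-imidoyl nitrile ylide to an imidazole. The open chain runs from C2 through N6, C1 and C4 to N8. The one bond that forms is C2-N8, and no bond breaks. The product `C[c:4]1[cH:1][n:6][c:2](-c2cccc(C(F)(F)F)c2)[n:8]1C` holds a five-membered ring with a methyl group on one ring nitrogen, a methyl group on the neighbouring ring carbon, and the aryl ring on the carbon between the two ring nitrogens. Bond orders are Wiberg bond orders in the IAO basis and charges are IAO charges, at B3LYP-D3(BJ)/def2-SVP. How wide is the gap between C2 and N8 at the saddle point? How far have C1-C4, C2-N6 and C4-N8 moved from their drawn orders by then? What charge do the two ends of the new bond carry on the way there? How high is the climb, and where does the step end?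

The optimised structures have C2-N8 measuring 2.78 Å at the transition state and C2-N8 measuring 1.38 Å at the product end of the path. In bond order, the saddle point has C2-N8 with a bond order of 0.11 at the transition state. C2-N8 stands at 4% of its change in bond order. Along the chain the calculation has C1-C4 with a bond order of 1.16, C2-N6 with a bond order of 2.21 and C4-N8 with a bond order of 1.70. This is an early transition state. For the carbon end the calculation has C2 with a charge of 0.04 e at the reactant end of the path and C2 with a charge of 0.17 e at the transition state. For the nitrogen end it has N8 with a charge of -0.33 e at the reactant end of the path and N8 with a charge of -0.36 e at the transition state.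

Now the energy of the step. The level is ωB97M-V/def2-TZVP//B3LYP-D3(BJ)/def2-SVP in the gas phase and the energies are given in electronic energy, unless something else is named; a barrier is counted from the minimum at the reactant end of the path. How much does the height depend on the method? On the geometries optimised at B3LYP-D3(BJ)/def2-SVP, the saddle point's and those of the minima on both sides, the barrier in electronic energy above the minimum at the reactant end of the path in the gas phase comes to 1.1 kcal/mol at B3LYP-D3(BJ)/def2-SVP, 1.6 kcal/mol at B3LYP-D3(BJ)/6-31G(d), 0.7 kcal/mol at PBE0-D3(BJ)/def2-SVP, 2.0 kcal/mol at ωB97X-D/def2-SVP and 2.2 kcal/mol at ωB97M-V/def2-TZVP. Does a continuum medium move it? Going from the gas phase to the SMD (solvation model based on density) continuum model of acetonitrile at B3LYP-D3(BJ)/def2-SVP, in electronic energy, moves the barrier, counted from the reactant at its lowest located minimum, by 0.8 kcal/mol, which counts as about the same. The step closes with a -68.0 kcal/mol reaction energy in electronic energy between the minima at the two ends of the path at ωB97M-V/def2-TZVP//B3LYP-D3(BJ)/def2-SVP in the gas phase.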